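Notes for the next re-read. Bonds to make, straight from `Clc1ccccc1[C:9]#[N+:8][O-:3].N#C[C:1]#[C:6]C#N>>N#C[c:1]1[c:9](-c2ccccc2Cl)[n:8][o:3][c:6]1C#N`: C9-C1 and O3-C6. Nothing is drawn as breaking outright. C9-N8 and C1-C6 are both drawn triple on the left and end up inside the new ring on the right. C9 carries the chlorophenyl group, C1 and C6 each carry a cyano group, and in the product C1, C9, N8, O3 and C6 make a five-membered ring.

As drawn, from left to right, this step is a 1,3-dipolar cycloaddition of a nitrile oxide to an alkyne.

The geometries all come from one level: the saddle point and the minima on both sides were optimised at B3LYP-D3(BJ)/def2-SVP. At the saddle point the reacting atoms form a ring of five atoms. Every other level here is a single point on those geometries. So, two open questions. What happens to the barrier on leaving the geometry's own level, level by level? And how high is that barrier at each one? Convention to keep in mind: unless something else is named, an energy here is an electronic energy at B3LYP-D3(BJ)/def2-SVP in the gas phase and a barrier is counted from the separated molecules.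

Shifts come first. Start with the level that keeps the basis set of the geometry's own level. In electronic energy in the gas phase, the change from B3LYP-D3(BJ)/def2-SVP to B3LYP/def2-SVP//B3LYP-D3(BJ)/def2-SVP raises the barrier, counted from the separated molecules, by 8.4 kcal/mol. The next two levels share one functional and differ in basis set. In electronic energy in the gas phase, the change from B3LYP-D3(BJ)/def2-SVP to M06-2X/6-31G(d)//B3LYP-D3(BJ)/def2-SVP raises the barrier, counted from the separated molecules, by 3.3 kcal/mol. Its partner is the other basis set. In electronic energy in the gas phase, the change from B3LYP-D3(BJ)/def2-SVP to M06-2X/6-311+G(d,p)//B3LYP-D3(BJ)/def2-SVP raises the barrier, counted from the separated molecules, by 4.4 kcal/mol. The remaining two levels also share one functional. In electronic energy in the gas phase, the change from B3LYP-D3(BJ)/def2-SVP to ωB97X-D/6-311+G(d,p)//B3LYP-D3(BJ)/def2-SVP raises the barrier, counted from the separated molecules, by 4.6 kcal/mol. Now its partner. In electronic energy in the gas phase, the change from B3LYP-D3(BJ)/def2-SVP to ωB97X-D/def2-TZVP//B3LYP-D3(BJ)/def2-SVP raises the barrier, counted from the separated molecules, by 5.8 kcal/mol.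

Now the barriers themselves, in that order, beginning from the reference: the calculation has a barrier of 7.2 kcal/mol above the separated molecules, in electronic energy at B3LYP-D3(BJ)/def2-SVP in the gas phase. The first single point gives a barrier of 15.6 kcal/mol above the separated molecules, in electronic energy at B3LYP/def2-SVP//B3LYP-D3(BJ)/def2-SVP in the gas phase. For the next pair, the entry is a barrier of 10.5 kcal/mol above the separated molecules, in electronic energy at M06-2X/6-31G(d)//B3LYP-D3(BJ)/def2-SVP in the gas phase. Its partner has a barrier of 11.6 kcal/mol above the separated molecules, in electronic energy at M06-2X/6-311+G(d,p)//B3LYP-D3(BJ)/def2-SVP in the gas phase. The final pair opens with a barrier of 11.8 kcal/mol above the separated molecules, in electronic energy at ωB97X-D/6-311+G(d,p)//B3LYP-D3(BJ)/def2-SVP in the gas phase. It closes with a barrier of 13.0 kcal/mol above the separated molecules, in electronic energy at ωB97X-D/def2-TZVP//B3LYP-D3(BJ)/def2-SVP in the gas phase.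

What about the two ends of the step, product against separate reactants? Same order again, reference included: the calculation has a -72.2 kcal/mol reaction energy between the separate, relaxed molecules of the two sides, in electronic energy at B3LYP-D3(BJ)/def2-SVP in the gas phase. The first single point gives a -64.3 kcal/mol reaction energy between the separate, relaxed molecules of the two sides, in electronic energy at B3LYP/def2-SVP//B3LYP-D3(BJ)/def2-SVP in the gas phase. The next pair starts with a -81.6 kcal/mol reaction energy between the separate, relaxed molecules of the two sides, in electronic energy at M06-2X/6-31G(d)//B3LYP-D3(BJ)/def2-SVP in the gas phase. Its partner has a -76.4 kcal/mol reaction energy between the separate, relaxed molecules of the two sides, in electronic energy at M06-2X/6-311+G(d,p)//B3LYP-D3(BJ)/def2-SVP in the gas phase. The final pair starts with a -76.7 kcal/mol reaction energy between the separate, relaxed molecules of the two sides, in electronic energy at ωB97X-D/6-311+G(d,p)//B3LYP-D3(BJ)/def2-SVP in the gas phase. Its partner has a -76.3 kcal/mol reaction energy between the separate, relaxed molecules of the two sides, in electronic energy at ωB97X-D/def2-TZVP//B3LYP-D3(BJ)/def2-SVP in the gas phase.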